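`CS/[CH:6]=[CH:3]/[CH:8]=[CH2:1].CN(C)C(=O)[CH:7]=[CH2:9]`

The dienophile in all four members is `[CH2:9]=[CH:7]C(=O)N(C)C`: C7 carries one hydrogen and the dimethylamide group, attached through its carbonyl carbon, and C9 is an unsubstituted methylene end. The diene is a chain of four carbons, C1, C8, C3 and C6 in that sequence. C1 is an unsubstituted methylene end, C8 and C3 each bear one hydrogen, and C6 bears one hydrogen and the group that varies. The methylthio member, drawn with its labels, is `CS/[CH:6]=[CH:3]/[CH:8]=[CH2:1].CN(C)C(=O)[CH:7]=[CH2:9]>>CS[C@H:6]1[CH:3]=[CH:8][CH2:1][C@@H:7](C(=O)N(C)C)[CH2:9]1`. In every member two new bonds form, C1-C7 and C6-C9, and the reacting atoms form a ring of six atoms at the transition state. C7-C9, C1-C8 and C3-C6 each drop to a single bond, and C8-C3 rises to a double bond. The product in each case is a six-membered ring with one carbon-carbon double bond in the ring, between C8 and C3; `CS[C@H:6]1[CH:3]=[CH:8][CH2:1][C@@H:7](C(=O)N(C)C)[CH2:9]1` is the methylthio example. The dimethylamide group ends up on C7, next to C1, and the varied group ends up on C6, next to C3, with C9 as the ring atom between C6 and C7.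

Only the group on C6 differs from member to member. It sits directly on a reacting atom, at the diene terminus that meets C9. C6-C9 forms at this substituted end of the diene, and C1-C7 forms at the opposite end. The diene is `[CH2:1]=[CH:8]/[CH:3]=[CH:6]/SC` in the methylthio member, `[CH2:1]=[CH:8]/[CH:3]=[CH:6]/C#N` in the cyano member, `[CH2:1]=[CH:8]/[CH:3]=[CH:6]/C` in the methyl member and `[CH2:1]=[CH:8]/[CH:3]=[CH:6]/Cl` in the chloro member. By the atom bound to C6 the members fall into two pairs. In the cyano and methyl members that atom is carbon: a carbon triply bonded to nitrogen in the one, a carbon bearing three hydrogens in the other. In the methylthio and chloro members it is not carbon: sulfur in the one, which carries a methyl group in turn, and chlorine in the other, which carries nothing further.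

The forecaster assumed that the amide group would make the dienophile the electron-poor partner. It reasoned that the barrier should fall as the diene became richer in electrons, and that it should rise as the diene became poorer. The forecaster judged that the methylthio group would be the strongest donor of the four, because the sulfur lone pair would be shared easily with the diene. The forecaster expected that this lone pair would raise the filled orbitals of the diene the most, and that the methylthio member would have the lowest barrier. The forecaster expected that the methyl member would come next, with a weaker donor and no competing withdrawal. The forecaster reasoned that the chloro group would both donate electrons and pull them away inductively, and that the diene would end up slightly poorer than with the methyl group, so the chloro barrier should be higher. The forecaster thought that the cyano group would act as a pure acceptor, and that it would lower the filled orbital energy of the diene. The forecaster expected that the cyano member would have the highest barrier of the four.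

Energies now come in. Unless something else is named, an energy here is an electronic energy at ωB97M-V/def2-TZVP on geometries from B3LYP-D3(BJ)/def2-SVP in the gas phase, and a barrier is counted from the separated molecules. Next, the heights of the four barriers. The blind forecast that the barriers would rise in the order the methylthio member, the methyl member, the chloro member and the cyano member stays open: the calculation does not settle it: in rising order of the barrier in electronic energy above the separated molecules at ωB97M-V/def2-TZVP//B3LYP-D3(BJ)/def2-SVP in the gas phase: the methylthio member, 16.6 kcal/mol, and the cyano member, 16.8 kcal/mol, and the chloro member, 17.0 kcal/mol, and the methyl member, 17.3 kcal/mol, about the same. Between them the calculation reports a range of 0.7 kcal/mol between the lowest and the highest value of the barrier in electronic energy above the separated molecules at ωB97M-V/def2-TZVP//B3LYP-D3(BJ)/def2-SVP in the gas phase in the series.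

Which other quantity changes from member to member along with the barrier? The energy of the whole reaction comes up for inspection, from the separate molecules to the ring. The calculation yields a reaction energy for the methylthio member of -46.7 kcal/mol in electronic energy between the separate, relaxed molecules of the two sides at ωB97M-V/def2-TZVP//B3LYP-D3(BJ)/def2-SVP in the gas phase. Beside it stands a reaction energy for the cyano member of -45.0 kcal/mol in electronic energy between the separate, relaxed molecules of the two sides at ωB97M-V/def2-TZVP//B3LYP-D3(BJ)/def2-SVP in the gas phase. Then comes a reaction energy for the methyl member of -46.0 kcal/mol in electronic energy between the separate, relaxed molecules of the two sides at ωB97M-V/def2-TZVP//B3LYP-D3(BJ)/def2-SVP in the gas phase. The remaining diene shows a reaction energy for the chloro member of -47.6 kcal/mol in electronic energy between the separate, relaxed molecules of the two sides at ωB97M-V/def2-TZVP//B3LYP-D3(BJ)/def2-SVP in the gas phase.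

The next questions concern the structure at the saddle point itself. Charges are IAO charges and bond orders are Wiberg bond orders in the IAO basis, at B3LYP-D3(BJ)/def2-SVP. On its place along the path, the transition state is early in all four members. For the new bond at the end of the diene opposite the varied group, in rising order of the length of C1-C7 at the transition state: the cyano member, 2.28 Å, and the methylthio member, 2.29 Å, about the same; the chloro member, 2.36 Å, and the methyl member, 2.38 Å, about the same.

How far have the two new bonds come at that point? Bond orders answer member by member: C1-C7 has made 34% of its change in bond order at the transition state of the methylthio member, and C6-C9 has made 42% of its change in bond order. For the next diene, C1-C7 has made 34% of its change in bond order at the transition state of the cyano member, and C6-C9 has made 39% of its change in bond order. Among the remaining two, C1-C7 has made 30% of its change in bond order at the transition state of the methyl member, and C6-C9 has made 43% of its change in bond order. C1-C7 has made 30% of its change in bond order at the transition state of the chloro member, and C6-C9 has made 41% of its change in bond order.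

The charges remain, atom by atom, beginning with the carbon that bears the varied group. In rising order of the charge on C6 at the transition state: the methylthio member, -0.22 e; the cyano member, -0.17 e; the chloro member, -0.12 e; the methyl member, -0.09 e. Three further atoms take part in the new bonds: C1, C7 and C9. The calculation places -0.26 e on C1 at the transition state of the methylthio member, -0.19 e on C7 and -0.25 e on C9. Beside these stand -0.24 e on C1 at the transition state of the cyano member, -0.19 e on C7 and -0.23 e on C9. Then come -0.26 e on C1 at the transition state of the methyl member, -0.20 e on C7 and -0.25 e on C9. The remaining diene has -0.26 e on C1 at the transition state of the chloro member, -0.19 e on C7 and -0.25 e on C9.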